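`[Cl:1][C:8][Cl:5].C1COC(C[C:9]#[CH:2])O1>>C1COC(C[C:9]2=[CH:2][C:8]2([Cl:1])[Cl:5])O1`

`[Cl:1][C:8][Cl:5].FC(F)C[C:9]#[CH:2]>>FC(F)C[C:9]1=[CH:2][C:8]1([Cl:1])[Cl:5]`

One class holds both reactions shown: taken from left to right as drawn, either one is an addition of a singlet carbene to an alkyne (a cyclopropene forms).

Same in both: the left-hand side holds the carbene, C8 carrying Cl1 and Cl5, plus a terminal alkyne whose triple bond runs from C9 to C2, with a hydrogen on C2 and a methylene on C9. The right-hand side of each is one molecule, carbene and alkyne joined up. Two bonds are new there, C8-C2 and C8-C9, in both members. Nothing is cut as drawn: C2-C9 is drawn triple on the left and double on the right. The new ring has three atoms, one of them bearing both chlorines.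

The change of group sits on that methylene. In the 1,3-dioxolan-2-yl member the group is a five-membered ring of three carbons and two oxygens, attached through the carbon between the oxygens. In the difluoromethyl member it is one carbon bearing two fluorines and a hydrogen. Neither group stands on C2, C8 or C9, or right next to one of them: on both sides of each reaction the methylene lies between the group and C9, so the group is one carbon away from the atoms whose bonds change.

Either member's reaction energy is a difference between the separate, relaxed molecules of the two sides: right-hand side less left-hand side; reactants and products keep the structures optimised at B3LYP-D3(BJ)/def2-SVP, at whichever level their energy is computed; what is compared throughout is the electronic reaction energy in the gas phase; lower means more negative or less positive, and a lower member is named only where the two differ by more than 1.0 kcal/mol.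

At B3LYP/def2-SVP, -67.7 kcal/mol is computed as the reaction energy of the 1,3-dioxolan-2-yl member, -66.3 kcal/mol as that of the difluoromethyl member; the difference comes to 1.4 kcal/mol, and the lower value belongs to the 1,3-dioxolan-2-yl member.

The 1,3-dioxolan-2-yl member's reaction energy at B3LYP-D3(BJ)/def2-SVP amounts to -75.2 kcal/mol, the difluoromethyl member's to -71.7 kcal/mol, so that the 1,3-dioxolan-2-yl member lies 3.5 kcal/mol lower.

The difference, the difluoromethyl member's reaction energy less the 1,3-dioxolan-2-yl member's, is itself a reaction energy: that of a formal exchange, the difluoromethyl member's reaction run forwards and the 1,3-dioxolan-2-yl member's run backwards.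

The 1,3-dioxolan-2-yl member's reaction energy shifts by -7.5 kcal/mol between B3LYP/def2-SVP and B3LYP-D3(BJ)/def2-SVP; the difluoromethyl member's shifts by -5.4 kcal/mol; the difference between the two changes by 2.1 kcal/mol, from +1.4 kcal/mol to +3.5 kcal/mol.

For this class the count runs over 177 pairs, which draw on 135 reactions: signs aside, the median is 4.7 kcal/mol for a reaction energy's shift and 0.4 kcal/mol for a difference's change, and 1.0 kcal/mol bounds the change in eight pairs out of ten; 55 pairs can be ranked at B3LYP/def2-SVP, and at B3LYP-D3(BJ)/def2-SVP the ranking is unchanged in 42, reversed in 1 and lost, as too close, in 12; that count includes this pair.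

If the pair is a new one of this class, no correction is applied: the difference at B3LYP/def2-SVP is taken over at B3LYP-D3(BJ)/def2-SVP, and eight times out of ten that misses by 1.0 kcal/mol or less; the ranking is kept in 42 of 55 ranked pairs; the 0.4 kcal/mol of a difference compares with 4.7 kcal/mol for a reaction energy on its own: at least double; whether either level is right in itself, these counts do not say.

Held against that rule, this pair's difference changes by 2.1 kcal/mol, outside the rule's 1.0 kcal/mol; at B3LYP/def2-SVP as at B3LYP-D3(BJ)/def2-SVP, the lower reaction energy belongs to the 1,3-dioxolan-2-yl member.

How often such an estimate holds was counted on some computed cases of the class; for further cases it may hold less often.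

On the same geometries the more reliable ωB97M-V/def2-TZVP gives reaction energies of -68.5 kcal/mol for the 1,3-dioxolan-2-yl member and -66.3 kcal/mol for the difluoromethyl member.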